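Start with what you can read off the drawing, `[C-:9]#[O+:6].N/C=[C:4](\O)[NH:2]O>>N/C=[C:4](\O)[C:9](=[O:6])[NH:2]O`: C4 carries a hydroxyl group and a double bond to a carbon bearing an amino group, while its neighbour N2 carries one hydrogen and a hydroxyl group. In this step a carbon-carbon bond forms, a carbon-nitrogen bond forms, a carbon-nitrogen bond breaks and a carbon-oxygen triple bond becomes a double bond; the steps of its class, steps that start from two molecules, taken from a public data set and computed anew, all share this pattern of bonds between the same elements. Of a structure only the changing bonds, and which of them have an atom in common, decide on membership; 10 non-hydrogen atoms is the largest member's size.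

What are the two molecules? The small one is carbon monoxide, drawn with a triple bond between C9 and O6, a formal negative charge on C9 and a formal positive charge on O6. The other is an open chain of six non-hydrogen atoms, with C4 and N2 joined by a single bond. Which atom of the small molecule bonds to the chain? C9, and it bonds to both C4 and N2. C9-C4 forms, N2-C9 forms and N2-C4 breaks, all in the same step. C9-O6 drops to a double bond, and both formal charges are gone. What is new in the product? C4 now bears C9 in place of N2, N2 bears C9 in place of C4, and C9 holds O6 as a carbonyl oxygen. Is there a ring anywhere? At the saddle point, three of the four labelled atoms form a ring, and the other labelled atom lies outside it.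

Counted from the separated molecules: electronic energies, gas phase, geometries from B3LYP-D3(BJ)/def2-SVP throughout. The barrier of this step: 60.5 kcal/mol at B3LYP/def2-SVP; 57.3 kcal/mol at B3LYP-D3(BJ)/def2-SVP; the move, -3.2 kcal/mol. The 68 steps of its class computed alike show -3.4 kcal/mol in the median for that change, eight of ten between -4.0 kcal/mol and -2.9 kcal/mol: this step lies inside that span. For a next step of this class computed alike, add the class's median to its barrier at B3LYP/def2-SVP and allow 0.6 kcal/mol either way for the barrier at B3LYP-D3(BJ)/def2-SVP: it held in eight of ten or more of these steps. This step's own barriers, 60.5 kcal/mol at B3LYP/def2-SVP and 57.3 kcal/mol at B3LYP-D3(BJ)/def2-SVP, differ by 3.2 kcal/mol; the class's median added gives a sum of 57.1 kcal/mol, 0.2 kcal/mol away: within the allowance. This step is itself among the 68 steps counted. B3LYP-D3(BJ)/def2-SVP puts this step's barrier too low: on the same geometries ωB97M-V/def2-TZVP gives 71.7 kcal/mol.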